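`C1CC1[N+:6](=[CH2:1])[O-:7].C/[CH:5]=[CH:9]/[N+](=O)[O-]`

Let us begin with the ring of five reacting atoms and write it round the board: C1, N6, O7, C5, C9, and back to C1. Three of those links are already drawn in the starting molecules, and two are missing. Here is the reaction as drawn, with labels on the reacting atoms: `C1CC1[N+:6](=[CH2:1])[O-:7].C/[CH:5]=[CH:9]/[N+](=O)[O-]>>C[C@H:5]1[O:7][N:6](C2CC2)[CH2:1][C@@H:9]1[N+](=O)[O-]`. As drawn, from left to right, this step is a 1,3-dipolar cycloaddition of a nitrone to an alkene.

On the left stands `[CH2:1]=[N+:6]([O-:7])C1CC1`. Its carbon C1 is a methylene end, joined by a double bond to N6. N6 bears a formal positive charge, a three-membered carbon ring and the oxygen O7, and O7 bears a formal negative charge. The partner is `C/[CH:5]=[CH:9]/[N+](=O)[O-]`. Its double bond joins C5, which carries the methyl group, to C9, which carries the nitro group. On the right stands `C[C@H:5]1[O:7][N:6](C2CC2)[CH2:1][C@@H:9]1[N+](=O)[O-]`, a five-membered ring in which N6 still bears its three-membered ring and O7 stands between N6 and C5.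

Now the bookkeeping. C1-C9 forms, and O7-C5 forms: two new bonds, each tying one partner to the other. C1-N6 drops to a single bond. C9-C5 drops to a single bond.

Two conventions go on the board beside the drawing. Unless something else is named, barriers are counted from the complex of the two partners and given in electronic energy, in the gas phase, at B3LYP-D3(BJ)/def2-SVP. The path computed for this step runs through the exo saddle point, though the endo one is lower in energy. By bond order is meant the Wiberg bond order in the IAO basis.

Three things stay open for us: where the transition state lies on the path, how high the path climbs, and how far the two new bonds have come at the transition state. Where does the transition state lie? 55% of the stretch of the path in which the bonds change lies before the transition state.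

We walk toward it with our eyes on the pairs C1, C9 and O7, C5. Once 50% of the stretch of the path in which the bonds change lies behind, the electronic energy at B3LYP-D3(BJ)/def2-SVP in the gas phase has come to 11.5 kcal/mol above the complex of the two partners; C1-C9 measures 2.35 Å (bond order 0.26), O7-C5 measures 1.99 Å (0.38).

How high is the saddle point itself? The climb comes out as a barrier of 11.9 kcal/mol at B3LYP-D3(BJ)/def2-SVP in the gas phase, in electronic energy, above the complex of the two partners. Beside it stands a barrier of 14.5 kcal/mol at ωB97M-V/def2-TZVP//B3LYP-D3(BJ)/def2-SVP in the gas phase, in electronic energy, above the complex of the two partners.

How far have the two forming bonds come at that saddle point? Early or late is judged here by the bond orders: on average the two forming bonds have come 41% of their way at the transition state (early under 40%, late over 60%), which makes it central; the place on the way, in per cent of the stretch, is a second measure. Along the path the bonds change in one stage.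

Now we turn back to C1, C9, O7 and C5 on the other side of the saddle point. Once 76% of the stretch of the path in which the bonds change lies behind, the electronic energy at B3LYP-D3(BJ)/def2-SVP in the gas phase has come to 4.9 kcal/mol above the complex of the two partners; C1-C9 measures 2.00 Å (bond order 0.63), O7-C5 measures 1.68 Å (0.73).

The path goes on beyond the point at 76% of that stretch: the energy there is still 24.4 kcal/mol above the minimum at the product end of the path. The calculation gives a -19.5 kcal/mol reaction energy at B3LYP-D3(BJ)/def2-SVP in the gas phase, in electronic energy, between the minima at the two ends of the path.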